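In `C[C@H:7]1[C:8](=[O:6])[CH2:2][CH:5]=[C:9]1Br>>C/[CH:7]=[C:9](\Br)[CH:5]=[CH2:2].[C-:8]#[O+:6]`, the bonds that have to be broken are C7-C8 and C2-C8, and the bonds that have to be made are second and third bonds between atoms already joined. The step drawn here, read from left to right, is a cheletropic loss of carbon monoxide from a cyclic ketone to a diene.

What is the reactant? It is a five-membered ring of carbon atoms holding one ketone group and one carbon-carbon double bond. Walk round the ring with me: C7, C8, C2, C5, C9, and back to C7. What does each atom carry? C7 bears a methyl group and a hydrogen, and it is a stereocentre as drawn. C8 is the carbonyl carbon, double-bonded to O6. C2 is a methylene group. C5 bears one hydrogen and C9 bears the bromine, and C9-C5 is the double bond of the ring.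

Which atoms leave? C8 is bonded to C7 and to C2, its two ring neighbours, and both of those bonds break, so C8 departs with O6 as a separate molecule. C8-O6 rises from a double bond to the triple bond drawn for carbon monoxide, with a formal negative charge on C8 and a formal positive charge on O6.

And the carbon atoms that stay? C7-C9 rises to a double bond, C5-C2 rises to a double bond, and C9-C5 drops to a single bond. The ring is gone: you now hold an open chain of four carbons with a methylene end at C2, the methyl group on C7 and the bromine on C9.

Electronic energies in the gas phase, barriers from the reactant at its lowest located minimum; both levels on geometries from B3LYP-D3(BJ)/def2-SVP. The barrier of this step: 52.2 kcal/mol at M06-2X/def2-TZVP; 54.5 kcal/mol at ωB97M-V/def2-TZVP; the move, +2.3 kcal/mol. For that change the class's median is +2.4 kcal/mol over 378 steps computed alike; eight of ten lie between +2.0 kcal/mol and +2.7 kcal/mol; this step lies inside that span. In eight of ten or more of these steps the class's median, added to the barrier at M06-2X/def2-TZVP, gave the barrier at ωB97M-V/def2-TZVP to within 0.4 kcal/mol: on a next step of the class computed alike allow for that much. For this step too the sum came within the allowance: 54.6 kcal/mol, 0.1 kcal/mol from its barrier at ωB97M-V/def2-TZVP.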